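Which bonds change in the step `CC(=O)[C:8]#[N+:6][O-:2].COC[C:7]#[N:9]>>COC[c:7]1[o:2][n:6][c:8](C(C)=O)[n:9]1`, and what barrier does the step carry? As drawn, from left to right, this step is a 1,3-dipolar cycloaddition of a nitrile oxide to a nitrile. The bonds to be made are C8-N9 and O2-C7. What has to be given up lies in the two triple bonds, C8-N6 and N9-C7: each loses one bond of the three and drops to a double bond.

One partner, `CC(=O)[C:8]#[N+:6][O-:2]`, is the nitrile oxide. C8 is triply bonded to N6, N6 carries the formal positive charge, and O2, singly bonded to N6, carries the formal negative charge. Besides N6, C8 bears one substituent, an acetyl group, joined through its carbonyl carbon. The other partner, `COC[C:7]#[N:9]`, is methoxyacetonitrile. C7 is triply bonded to N9, a terminal nitrogen with no further neighbour, and C7 bears a methoxymethyl group, joined through its methylene carbon. Neither the acetyl group nor the methoxymethyl group holds a reacting atom.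

The new bonds join the ends of the two molecules: O2, the oxygen end of the nitrile oxide, binds C7, and C8, its carbon end, binds N9. N6-O2 is a single bond in both drawings. At the saddle point the reacting atoms C8, N6, O2, C7 and N9 form a ring of five atoms. The product `COC[c:7]1[n:9][c:8](C(C)=O)[n:6][o:2]1` holds a new ring of five atoms and carries no formal charges; C8 now bears N6, N9 and the acetyl group, and C7 bears O2, N9 and the methoxymethyl group.

Barriers from the separated molecules, in electronic energy, in the gas phase, on geometries optimised at B3LYP-D3(BJ)/def2-SVP. Between B3LYP-D3(BJ)/def2-SVP and ωB97M-V/def2-TZVP this step's barrier moves by +3.7 kcal/mol: from 7.0 kcal/mol to 10.7 kcal/mol. Of its class 56 steps are computed alike: for them that move has a median of +3.8 kcal/mol, and eight of ten lie between +3.1 kcal/mol and +4.5 kcal/mol: this step lies inside that span. The barrier at B3LYP-D3(BJ)/def2-SVP with the class's median added came within 0.7 kcal/mol of the barrier at ωB97M-V/def2-TZVP in eight of ten or more of these steps: allow for as much on a next step of the class. On this step itself 7.0 kcal/mol with the median added gives 10.8 kcal/mol, 0.1 kcal/mol from the 10.7 kcal/mol at ωB97M-V/def2-TZVP: within that allowance; with nothing added the two barriers lie 3.7 kcal/mol apart; this step is one of the 56 steps counted.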